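On seeing `C[S:2]C.CC[CH:8](CC)[Cl:5]>>CC[CH:8](CC)[S+:2](C)C.[Cl-:5]`, the first thought would be that S2 should attack C8 from the side opposite Cl5, and that C8-Cl5 should stretch as S2-C8 forms. As drawn, from left to right, this step is a bimolecular alkylation of a sulfide by an alkyl halide to a sulfonium salt. Partner A is `C[S:2]C`, which bears S2, and partner B is `CC[CH:8]([Cl:5])CC`, which bears Cl5 and C8. As drawn, S2 sits between two methyl groups, and C8 carries a hydrogen, Cl5 and two ethyl groups. In the product S2 bears three carbons and a formal positive charge, and Cl5 stands alone as chloride with a formal negative charge. The S2-C8 bond forms and the C8-Cl5 bond breaks.

The forecaster reasoned that a neutral nucleophile displacing a halide from a secondary carbon would be a demanding process. The sulfur should be a moderately good nucleophile, and its two methyl groups should leave its approach free. The two ethyl groups on C8 should stand in the way of that approach and raise the barrier relative to a primary substrate. Chloride was thought to be an acceptable leaving group but not an outstanding one. The forecaster concluded that these points would combine into a single figure for the barrier above the complex of the two partners. For the geometry the forecaster assumed that a complete sulfur-carbon bond would be long, and it inferred from this a length for S2-C8 at the transition state. The forecaster expected C8-Cl5 to stretch from its reactant length to a distance of its own. The forecaster reasoned that a neutral sulfide giving an ion pair would place the transition state near the midpoint of the path, and it judged that the transition state would be central with both bonds about equally developed.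

What distances does the saddle point have? For the forming bond, the optimised structure has S2-C8 at 2.70 Å at the transition state, set against S2-C8 at 1.87 Å at the product end of the path. The blind forecast of 2.50 Å for S2-C8 at the transition state was 0.20 Å too short. The breaking bond runs from C8-Cl5 at 1.87 Å at the reactant end of the path to C8-Cl5 at 2.60 Å at the transition state. The forecast of 2.40 Å for C8-Cl5 was 0.20 Å too short. The three reacting atoms span an angle S2-C8-Cl5 of 152° at the transition state.

How far have the two bonds come at the saddle point? By bond order is meant the Wiberg bond order in the IAO basis, by charge the IAO charge, at B3LYP-D3(BJ)/ma-def2-SVP (with p functions on hydrogen). The structure carries a bond order of 0.28 for S2-C8 at the transition state and a bond order of 0.30 for C8-Cl5. S2-C8 has covered 30% of the way to its product bond order, while C8-Cl5 has covered 68% of the way to its product bond order. At the transition state, C8-Cl5 is further along than S2-C8. The two forming and breaking bonds have made 49% of their change in bond order on average at the transition state. As for where the saddle point lies on the path, the blind forecast that the transition state would be central holds: this is a central transition state. Along the path the bonds change in one stage.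

Where does the charge go? The reacting atoms begin with S2 with a charge of 0.04 e at the reactant end of the path, C8 with a charge of -0.03 e and Cl5 with a charge of -0.22 e. The path then brings S2 with a charge of 0.21 e at the transition state, C8 with a charge of 0.12 e and Cl5 with a charge of -0.76 e. Counted by molecule, partner A has given up 0.23 e of charge at the transition state, and partner B has taken up 0.23 e of charge at the transition state.

Energies come next: unless something else is named, an energy here is an electronic energy at M06-2X/def2-TZVP on geometries from B3LYP-D3(BJ)/ma-def2-SVP (with p functions on hydrogen) in a conductor-like polarizable continuum model of acetonitrile, and a barrier is counted from the complex of the two partners; the geometries were optimised in that medium too. What do the frontier orbitals of the two molecules look like? The sulfide has the HOMO of partner A at -6.3 eV at B3LYP-D3(BJ)/ma-def2-SVP (with p functions on hydrogen) and the LUMO of partner A at 0.4 eV at B3LYP-D3(BJ)/ma-def2-SVP (with p functions on hydrogen). The chloride has the HOMO of partner B at -8.2 eV at B3LYP-D3(BJ)/ma-def2-SVP (with p functions on hydrogen) and the LUMO of partner B at 0.1 eV at B3LYP-D3(BJ)/ma-def2-SVP (with p functions on hydrogen). The gap from the HOMO of partner A to the LUMO of partner B at B3LYP-D3(BJ)/ma-def2-SVP (with p functions on hydrogen), 6.4 eV, is smaller than the gap from the HOMO of partner B to the LUMO of partner A at B3LYP-D3(BJ)/ma-def2-SVP (with p functions on hydrogen), 8.6 eV.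

What does it cost to bring each molecule to its shape at the saddle point? The electronic distortion energy of partner B at B3LYP-D3(BJ)/ma-def2-SVP (with p functions on hydrogen) in a conductor-like polarizable continuum model of acetonitrile, 23.0 kcal/mol, is larger than that of partner A, 0.1 kcal/mol. Against this cost stands an electronic interaction energy of -10.9 kcal/mol between the two distorted partners at the transition state at B3LYP-D3(BJ)/ma-def2-SVP (with p functions on hydrogen) in a conductor-like polarizable continuum model of acetonitrile. The 0.1 kcal/mol of electronic energy to distort partner A, the 23.0 kcal/mol of electronic energy to distort partner B and the electronic interaction energy of -10.9 kcal/mol between them add up to the barrier of 12.2 kcal/mol in electronic energy above the separated molecules at B3LYP-D3(BJ)/ma-def2-SVP (with p functions on hydrogen) in a conductor-like polarizable continuum model of acetonitrile.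

How do the two ends of the path compare, and how high is the climb between them? The calculation gives a reaction energy of -0.7 kcal/mol in electronic energy between the minima at the two ends of the path at M06-2X/def2-TZVP//B3LYP-D3(BJ)/ma-def2-SVP (with p functions on hydrogen) in a conductor-like polarizable continuum model of acetonitrile. The climb comes out as a barrier in electronic energy above the complex of the two partners at M06-2X/def2-TZVP//B3LYP-D3(BJ)/ma-def2-SVP (with p functions on hydrogen) in a conductor-like polarizable continuum model of acetonitrile that comes to 25.4 kcal/mol. The blind forecast of 28.0 kcal/mol for the barrier in electronic energy above the complex of the two partners at M06-2X/def2-TZVP//B3LYP-D3(BJ)/ma-def2-SVP (with p functions on hydrogen) in a conductor-like polarizable continuum model of acetonitrile was 2.6 kcal/mol too high.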